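`COC(OC)[C:1](=[C:10]=[O:3])[C:6](C)=[O:2].[CH:9]#[CH:4]`

A dimethoxymethyl group and an acetyl group sit on the reacting carbon C1 of the ketene, and the partner is plain acetylene: `COC(OC)[C:1](=[C:10]=[O:3])[C:6](C)=[O:2].[CH:9]#[CH:4]>>COC(OC)[c:1]1[c:10](=[O:3])[cH:4][cH:9][o:2][c:6]1C`. The step drawn here, read from left to right, is a [4+2] cycloaddition of an alpha-oxoketene with an alkyne to a 4H-pyran-4-one.

In `COC(OC)[C:1](=[C:10]=[O:3])[C:6](C)=[O:2]`, C1 carries three things: the dimethoxymethyl group, whose one carbon holds two methoxy groups and one hydrogen; a double bond to C10; and a single bond to C6. C10 is the ketene carbon, with a double bond to C1 on one side and a double bond to O3 on the other, and it carries no hydrogen. C6 is the ketone carbon of the acetyl group: it bears a methyl group and has a double bond to O2. Read along the chain, the four atoms O2, C6, C1 and C10 form an unbroken run, with double bonds at O2-C6 and C1-C10 and a single bond at C6-C1 between them. The partner `[CH:9]#[CH:4]` has a triple bond between C9 and C4, and each of these carbons carries one hydrogen and no other group.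

Two bonds form. O2-C9 is a new bond from the ketone oxygen to one alkyne carbon, and C10-C4 is a new bond from the ketene carbon to the other. Within the run of four atoms, O2-C6 drops to a single bond, C1-C10 drops to a single bond, and C6-C1 rises to a double bond. The triple bond C9-C4 becomes a double bond.

The product `COC(OC)[c:1]1[c:6](C)[o:2][cH:9][cH:4][c:10]1=[O:3]` has a new six-membered ring of five carbons and one oxygen. O2 is now the ring oxygen, C10 is a ring carbonyl carbon with O3 outside the ring, and the new double bond carries the methyl group on C6 and the dimethoxymethyl group on C1.

B3LYP-D3(BJ)/def2-SVP for energies, geometries and harmonic frequencies alike, ideal gases at 298.15 K and 1 atm each; in this class two molecules meet at the saddle point, and barriers count from the separated molecules. The Gibbs free energy of activation is the electronic barrier plus the changes in zero-point energy and thermal enthalpy, plus the entropy term, which is minus the temperature times the change in entropy. The barrier goes from 17.5 kcal/mol in electronic energy to 29.2 kcal/mol in free energy: by +11.7 kcal/mol. By itself the entropy term is +11.6 kcal/mol: two molecules that moved freely are one unit at the saddle point, and that motion is now vibration. Four in five of 239 counted reactions of the class show a correction from +11.4 kcal/mol to +13.9 kcal/mol, median +12.7 kcal/mol; here it lies inside that range. Among these reactions a correction of +12.7 kcal/mol brought the electronic barrier to the one in free energy, within a margin of 1.3 kcal/mol, in at least four cases in five. Here: 30.2 kcal/mol by the sum, 29.2 kcal/mol by the calculation: 1.0 kcal/mol apart, inside the margin. With the geometries unchanged, a better level, ωB97M-V/def2-TZVP, gives this step an electronic barrier of 24.9 kcal/mol.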